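`C[C:1](/[CH:8]=[N:7]/c1ccc(-c2ccoc2)cc1)=[N+:6]=[N-:5]`

On the left of the drawing a methyl group sits on C1, a single hydrogen sits on C8, and an aryl ring sits on N7: `C[C:1](/[CH:8]=[N:7]/c1ccc(-c2ccoc2)cc1)=[N+:6]=[N-:5]>>C[c:1]1[cH:8][n:7](-c2ccc(-c3ccoc3)cc2)[n:5][n:6]1`.

As drawn, from left to right, this step is a ring closure of an alpha-diazoimine to a 1,2,3-triazole.

The left-hand molecule, `C[C:1](/[CH:8]=[N:7]/c1ccc(-c2ccoc2)cc1)=[N+:6]=[N-:5]`, is an open chain at its reacting end: N5, N6, C1, C8 and N7 are joined in that order, from the outer nitrogen of the diazo group to the imine nitrogen. The diazo group is drawn with a positive formal charge on N6 and a negative formal charge on N5, and C1 is its carbon. C8 is the imine carbon, drawn with a double bond to N7. The aryl group on N7 is a benzene ring. At the position opposite N7, that ring carries a furan ring, attached through a furan carbon that is not next to the furan oxygen.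

The right-hand molecule, `C[c:1]1[cH:8][n:7](-c2ccc(-c3ccoc3)cc2)[n:5][n:6]1`, is a triazole, drawn with no formal charges. Its new ring is five-membered, with three adjacent nitrogens and two carbons. The two sides are isomers, with one molecule on each. N7-N5 is the one new bond: the outer nitrogen of the diazo group joins the imine nitrogen, and the chain closes. C8-C1, a single bond on the left, rises to a double bond. N7-C8 drops to a single bond, and so does C1-N6. As drawn, no pair of atoms loses its bond: every link of the chain is still there in the ring.

Geometries, harmonic frequencies and energies are all computed at B3LYP-D3(BJ)/def2-SVP in the gas phase; each reaction energy is the difference between the minima at the two ends of the path: what the product side has, less what the reactant side has; in this class one molecule becomes another; free energies are for ideal gases at 298.15 K, each species at 1 atm. The correction of this step is +4.1 kcal/mol: its reaction energy is -21.0 kcal/mol in electronic energy and -16.9 kcal/mol in free energy. This correction is made of +1.2 kcal/mol in zero-point energy and thermal enthalpy and +2.9 kcal/mol in the entropy term. For the 550 computed steps of whatever class in which one molecule becomes another, the largest with 23 non-hydrogen atoms, the middle one of the corrections is +0.7 kcal/mol; four in five stay between -1.8 kcal/mol and +3.6 kcal/mol; for a step whose class is not counted, that gives: electronic reaction energy plus 0.7 kcal/mol, margin 2.9 kcal/mol. +3.4 kcal/mol is the median correction of 38 counted steps of this one class; four in five of them lie from +2.9 kcal/mol to +3.9 kcal/mol; the step told here stands over that range. Knowing the class sharpens the estimate: add 3.4 kcal/mol to the electronic reaction energy of a further step to reach the one in free energy, margin 0.5 kcal/mol, that range's farthest reach from its median; both margins are on the correction between the two kinds of energy, neither on the level's own error. Here the rule by the count of molecules yields -20.3 kcal/mol and the calculation -16.9 kcal/mol: a gap of 3.4 kcal/mol, outside that rule's margin of 2.9 kcal/mol. The class's rule on this step: -21.0 kcal/mol plus 3.4 kcal/mol gives -17.6 kcal/mol, 0.7 kcal/mol from the computed -16.9 kcal/mol, outside the class's margin of 0.5 kcal/mol; the nearer estimate is the class's.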